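On seeing the two structures, the forecaster thought at once of the formyl group on the cyclopentadiene ring. The step as drawn is `CC(C)(C)[C:8]1=[CH:4][CH:9]=[CH:5][C@:7]1(C)[CH:6]=O>>CC(C)(C)[C@@:8]1([CH:6]=O)[CH:4]=[CH:9][CH:5]=[C:7]1C`. C7 bears a methyl group and the formyl carbon C6, and C8 next to it bears the tert-butyl group. The drawing has C6-C7 break and C6-C8 form, and the double bonds of the five-membered ring move over by one place: C8-C4 and C9-C5 on the left, C4-C9 and C7-C5 on the right. As drawn, from left to right, this step is a [1,5]-sigmatropic shift of an acyl group around a cyclopentadiene ring.

The forecaster reasoned that the trigonal formyl carbon could overlap through the carbonyl pi system with the pi system of the ring. The forecaster pictured the migrating carbon bridging C7 and C8, and it expected that overlap to bring the barrier down. The forecaster assumed that the tert-butyl group on C8 would push the barrier back up a little. The forecaster judged that formyl next to tert-butyl on one carbon would leave the product somewhat less stable than the reactant. The forecaster argued, mistakenly, that the diene would lose a conjugating alkyl position as well; it only trades the tert-butyl on C8 for the methyl on C7. On the forecaster's reasoning, the transition state should then shift toward the product side and count as late. The forecaster inferred that the forming C6-C8 bond would be a bit shorter than the breaking C6-C7 bond at that point. Both bonds were expected to have the length of a bridged carbon between adjacent ring atoms.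

Now to the optimised structures, beginning with the bond that has to go. It starts as C6-C7 measuring 1.54 Å at the reactant end of the path. Next comes C6-C7 measuring 1.86 Å at the transition state; the forecast of 2.20 Å for C6-C7 turned out 0.34 Å too long. The new bond ends as C6-C8 measuring 1.55 Å at the product end of the path. On the way there the structure has C6-C8 measuring 1.89 Å at the transition state, and the forecast of 2.10 Å for C6-C8 turned out 0.21 Å too long. Side by side, C6-C8 at the transition state, 1.89 Å, and C6-C7, 1.86 Å, are about the same.

The height of the climb is the next question. Unless something else is named, barriers are counted from the minimum at the reactant end of the path and given in electronic energy, in the gas phase, at ωB97M-V/def2-TZVP//B3LYP-D3(BJ)/def2-SVP. Level after level on the same structures (the saddle point and the minima on both sides, from B3LYP-D3(BJ)/def2-SVP), the barrier in electronic energy above the minimum at the reactant end of the path in the gas phase reads 13.6 kcal/mol at B3LYP-D3(BJ)/def2-SVP, 13.9 kcal/mol at B3LYP-D3(BJ)/def2-TZVP, 11.0 kcal/mol at PBE0-D3(BJ)/def2-SVP, 14.6 kcal/mol at ωB97X-D/6-311+G(d,p) and 14.4 kcal/mol at ωB97M-V/def2-TZVP. The blind forecast of 19.0 kcal/mol for the barrier in electronic energy above the minimum at the reactant end of the path at ωB97M-V/def2-TZVP//B3LYP-D3(BJ)/def2-SVP in the gas phase turned out 4.6 kcal/mol too high.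

How far have the bonds come at the top of that climb? Bond orders are Wiberg bond orders in the IAO basis and charges are IAO charges, at B3LYP-D3(BJ)/def2-SVP. The two bonds to the migrating carbon stand at a bond order of 0.44 for C6-C8 at the transition state and a bond order of 0.46 for C6-C7. The ring takes part too, with a bond order of 1.27 for C7-C5 and a bond order of 1.44 for C4-C9. Beside these stand a bond order of 1.29 for C8-C4 and a bond order of 1.44 for C9-C5. C6-C8 has made 46% of its change in bond order, and C6-C7 has made 53% of its change in bond order. The two forming and breaking bonds have made 50% of their change in bond order on average. The calculation assigns the structure a synchronicity of 0.94 at the transition state, and along the path the bonds change in one stage. The blind forecast that the transition state would be late does not hold: the transition state is central.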